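`C#C[C@H:3]([CH:2]=O)[CH2:1][OH:4]`

What is the barrier of this step in two kinds of calculation, where does it stand among the steps of its class, and what is to be allowed for on a next step of that class? An ethynyl group sits on C3, and so do the aldehyde carbon C2 and the hydroxymethyl carbon C1, whose oxygen is O4: `C#C[C@H:3]([CH:2]=O)[CH2:1][OH:4]>>C#C[CH:3]=[CH2:1].O=[CH:2][OH:4]`. A carbon-oxygen bond forms, a carbon-carbon bond breaks, a carbon-oxygen bond breaks and a carbon-carbon single bond becomes a double bond: this step and the other members of its class, steps that start from one molecule, taken from two public data sets and computed anew, share this pattern of bonds. The class takes in which changing bonds share an atom and leaves out all else in a structure; in size the members go up to 10 non-hydrogen atoms. The reactant `C#C[C@H:3]([CH:2]=O)[CH2:1][OH:4]` is one open-chain molecule, both an aldehyde and a primary alcohol, with a single stereocentre at C3, which bears one hydrogen. Its reacting atoms lie in the chain O4, C1, C3, C2, with O4 and C2 at the two ends and unbonded as drawn. The bond O4-C2 forms between those ends. The bonds C3-C2 and O4-C1 break, and C1-C3 rises to a double bond. At the saddle point the reacting atoms form a ring of four atoms. One molecule gives two: the enyne `C#C[CH:3]=[CH2:1]`, whose C3 now bears its hydrogen and the ethynyl group and whose methylene end is C1, and formic acid `O=[CH:2][OH:4]`, whose C2 now bears the hydroxyl oxygen O4 beside its carbonyl oxygen and hydrogen. The geometries come from B3LYP-D3(BJ)/def2-SVP; the barriers, electronic energies in the gas phase, count from the minimum at the reactant end of the path. The barrier of this step: 55.9 kcal/mol at B3LYP/def2-SVP; 55.8 kcal/mol at B3LYP-D3(BJ)/def2-SVP; the move, -0.1 kcal/mol. Eight of ten of the 343 steps of its class computed alike show a move between -0.8 kcal/mol and +0.4 kcal/mol, with a median of -0.1 kcal/mol: this step lies inside that span. -0.1 kcal/mol: so small is the class's median move between B3LYP/def2-SVP and B3LYP-D3(BJ)/def2-SVP; for a next step of this class computed alike the allowance is what matters, 0.7 kcal/mol around the barrier at B3LYP/def2-SVP with the median added; eight of ten or more of the counted steps lay inside. This step's own barriers, 55.9 kcal/mol at B3LYP/def2-SVP and 55.8 kcal/mol at B3LYP-D3(BJ)/def2-SVP, differ by 0.1 kcal/mol; adding the median gives 55.8 kcal/mol and leaves 0.0 kcal/mol: within the allowance. This step is itself among the 343 steps counted.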